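`Clc1cccc(/[CH:5]=[CH:6]\[O:1][CH2:4][C:7]#[CH:3])c1`

C5-C3 has to be made and O1-C4 has to be broken in the reaction `Clc1cccc(/[CH:5]=[CH:6]\[O:1][CH2:4][C:7]#[CH:3])c1>>Clc1cccc([C@H:5]([CH:3]=[C:7]=[CH2:4])[CH:6]=[O:1])c1`. The step drawn here, read from left to right, is a propargyl Claisen-type [3,3]-sigmatropic rearrangement to an allene. The reactant is an ether whose oxygen O1 links two carbon chains. On one side O1 is bonded to C6, an end of the C5-C6 double bond; C5 and C6 each carry one hydrogen, C5 also carries a phenyl ring with a chlorine meta to the point of attachment, and that ring and O1 stand cis across the double bond. On the other side O1 is bonded to the methylene carbon C4, which is joined to C7 of a terminal alkyne; C7 is triple-bonded to C3, and C3 carries one hydrogen. These atoms make an open chain of six, C5, C6, O1, C4, C7, C3, and the new bond joins its two ends. The product is an aldehyde bearing an allene. C6-O1 rises to a double bond, giving the formyl group, with one hydrogen on C6. C5-C6 drops to a single bond. C4-C7 rises to a double bond and C7-C3 goes from triple to double, so C3, C7 and C4 form the allene, with C4 as its methylene end. C5 bears four different groups, namely hydrogen, the chlorophenyl ring, the formyl carbon C6 and the allene carbon C3, and is drawn as a stereocentre. The geometries come from B3LYP-D3(BJ)/def2-SVP and stay the same at both levels; the energies are electronic, in the gas phase; reaction energies are differences between the reactant and the product, each at its lowest located minimum. For this step the calculation gives a reaction energy of -15.9 kcal/mol at M06-2X/def2-TZVP and of -19.4 kcal/mol at ωB97M-V/def2-TZVP; that is a shift of -3.5 kcal/mol. Over 197 counted steps of this class, the shift has its median at -3.1 kcal/mol; -3.8 kcal/mol to -2.7 kcal/mol holds eight of ten; this step, one of those counted, lies inside that span. As to a further step of the class, the class's rule gives that step's reaction energy at ωB97M-V/def2-TZVP as the one at M06-2X/def2-TZVP less 3.1 kcal/mol, usually to within 0.7 kcal/mol (how far that span reaches from its median); the margin tells how well the one level can stand in for the other in this class, not how accurate either is. For this step the rule yields -15.9 kcal/mol less 3.1 kcal/mol, that is -19.0 kcal/mol; at ωB97M-V/def2-TZVP the calculation gives -19.4 kcal/mol, a gap of 0.4 kcal/mol, inside the margin.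

How often such an estimate holds was counted on some computed cases of the class; for further cases it may hold less often.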